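How high is the barrier of this step, when one saddle point can be quoted as so many different numbers?

Begin with the drawing: `[CH2:7]=[N+:4]=[N-:5].CC(=O)c1ccc([C:3]#[C:1]C)cc1>>CC(=O)c1ccc([C:3]2=[C:1](C)[N:5]=[N:4][CH2:7]2)cc1`. In the alkyne, C3 carries the benzene ring, and that ring has an acetyl group at the position opposite C3. C1 carries a methyl group. In the other partner, C7 is a bare methylene end joined to N4, and N5 stands at the far end of the chain. The new bonds are C7-C3 and N5-C1, so a ring of five atoms closes, C1-C3 drops from a triple to a double bond, and C7-N4 drops to a single bond. The step drawn here, read from left to right, is a 1,3-dipolar cycloaddition of a diazo compound to an alkyne.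

Here is what a blind forecaster thought. The forecaster reasoned that the acetyl group should make the alkyne a somewhat better partner for C7. It expected an internal alkyne to be a slower partner than a terminal one. The forecaster argued that strong new sigma bonds in place of weak pi bonds should release a large amount of energy.

Now for numbers, and a convention to hold them: what follows is electronic energy at ωB97M-V/def2-TZVP on geometries from B3LYP-D3(BJ)/def2-SVP in the gas phase, with each barrier counted from the complex of the two partners, wherever nothing else is named. The calculation gives a barrier of 22.1 kcal/mol at ωB97M-V/def2-TZVP//B3LYP-D3(BJ)/def2-SVP in the gas phase, in electronic energy, above the complex of the two partners. The blind forecast of 18.0 kcal/mol for the barrier in electronic energy above the complex of the two partners at ωB97M-V/def2-TZVP//B3LYP-D3(BJ)/def2-SVP in the gas phase turned out 4.1 kcal/mol too low.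

That bare electronic figure is only the starting point. With zero-point energy included, the saddle point stands at a barrier of 22.9 kcal/mol at ωB97M-V/def2-TZVP//B3LYP-D3(BJ)/def2-SVP in the gas phase, in electronic energy with zero-point energy, above the complex of the two partners. As a check on the same step, going from electronic energy to electronic energy with zero-point energy at B3LYP-D3(BJ)/def2-SVP in the gas phase moves the barrier, counted from the complex of the two partners, by 0.8 kcal/mol: the two values count as about the same.

The enthalpy of activation is the difference in heat content between the saddle point and the starting minimum, with vibrational and thermal terms included. Here that quantity appears as a barrier of 21.5 kcal/mol at ωB97M-V/def2-TZVP//B3LYP-D3(BJ)/def2-SVP in the gas phase, in enthalpy, above the complex of the two partners. On the geometry's own method, going from electronic energy to enthalpy at B3LYP-D3(BJ)/def2-SVP in the gas phase moves the barrier, counted from the complex of the two partners, by 0.6 kcal/mol: the two values count as about the same.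

Free energy is the next kind, and the calculation has a barrier of 27.9 kcal/mol at ωB97M-V/def2-TZVP//B3LYP-D3(BJ)/def2-SVP in the gas phase, in free energy (harmonic, 1 atm), above the complex of the two partners. The matching shift: going from electronic energy to free energy (harmonic, 1 atm) at B3LYP-D3(BJ)/def2-SVP in the gas phase raises the barrier, counted from the complex of the two partners, by 5.8 kcal/mol. A change of standard state gives a barrier of 27.9 kcal/mol at ωB97M-V/def2-TZVP//B3LYP-D3(BJ)/def2-SVP in the gas phase, in free energy (harmonic, 1 M), above the complex of the two partners. Treating the low modes separately gives a barrier of 25.6 kcal/mol at ωB97M-V/def2-TZVP//B3LYP-D3(BJ)/def2-SVP in the gas phase, in free energy (low modes after Grimme, 1 atm), above the complex of the two partners, and going from electronic energy to free energy (low modes after Grimme, 1 atm) at B3LYP-D3(BJ)/def2-SVP in the gas phase raises the barrier, counted from the complex of the two partners, by 3.5 kcal/mol. Its partner on the other standard state is a barrier of 25.6 kcal/mol at ωB97M-V/def2-TZVP//B3LYP-D3(BJ)/def2-SVP in the gas phase, in free energy (low modes after Grimme, 1 M), above the complex of the two partners.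

Now keep the geometries and change the method. With the saddle point and the minima on both sides kept as optimised at B3LYP-D3(BJ)/def2-SVP, the barrier in electronic energy above the complex of the two partners in the gas phase comes to 20.7 kcal/mol at B3LYP-D3(BJ)/def2-SVP, 21.4 kcal/mol at B3LYP/6-31G(d), 21.1 kcal/mol at M06-2X/6-31G(d) and 22.1 kcal/mol at ωB97M-V/def2-TZVP. Taking the pairs one at a time, with B3LYP-D3(BJ)/def2-SVP as the reference, B3LYP/6-31G(d)//B3LYP-D3(BJ)/def2-SVP moves the barrier, counted from the complex of the two partners, by no more than 0.7 kcal/mol, in electronic energy in the gas phase: the two values count as about the same. For the remaining pair, with B3LYP-D3(BJ)/def2-SVP as the reference, M06-2X/6-31G(d)//B3LYP-D3(BJ)/def2-SVP moves the barrier, counted from the complex of the two partners, by no more than 0.4 kcal/mol, in electronic energy in the gas phase: the two values count as about the same.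

One last variation remains. To begin, the barrier, counted from the complex of the two partners, moves by 0.1 kcal/mol on the way from the gas phase into a conductor-like polarizable continuum model of acetonitrile, at B3LYP-D3(BJ)/def2-SVP, in electronic energy: the two values count as about the same. Staying with that solvent, the barrier, counted from the complex of the two partners, moves by 0.5 kcal/mol on the way from the gas phase into the SMD (solvation model based on density) continuum model of acetonitrile, at B3LYP-D3(BJ)/def2-SVP, in electronic energy: the two values count as about the same. Turning to the other solvent, the barrier, counted from the complex of the two partners, moves by 0.0 kcal/mol on the way from the gas phase into a conductor-like polarizable continuum model of toluene, at B3LYP-D3(BJ)/def2-SVP, in electronic energy: the two values count as about the same. With the second model there, the barrier, counted from the complex of the two partners, moves by 0.3 kcal/mol on the way from the gas phase into the SMD (solvation model based on density) continuum model of toluene, at B3LYP-D3(BJ)/def2-SVP, in electronic energy: the two values count as about the same.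

Where does the step lead? The path ends with a reaction energy of -51.9 kcal/mol at ωB97M-V/def2-TZVP//B3LYP-D3(BJ)/def2-SVP in the gas phase, in electronic energy, between the minima at the two ends of the path. The path also carries a reaction energy of -47.9 kcal/mol at B3LYP-D3(BJ)/def2-SVP in the gas phase, in electronic energy, between the minima at the two ends of the path. The blind forecast of -46.0 kcal/mol for the reaction energy in electronic energy between the minima at the two ends of the path at ωB97M-V/def2-TZVP//B3LYP-D3(BJ)/def2-SVP in the gas phase turned out 5.9 kcal/mol too high.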